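Question: how high is the barrier of the step below at each level of theory available, and how large is the shift of each barrier against the level at which the geometries were optimised?

The step as drawn is `COC[C:4](=[CH2:1])[CH2:3][S@@+:8](C)[CH-:6]C(=O)OC>>COC[C:4]([CH2:1][C@@H:6](C(=O)OC)[S:8]C)=[CH2:3]`. In the reactant, S8 carries a formal positive charge and bears a methyl group, the methylene C3 and the carbon C6. C6 carries a formal negative charge and bears the methyl ester group. C3 is joined to C4, which bears a methoxymethyl group and is double-bonded to the terminal methylene C1. As drawn, from left to right, this step is a [2,3]-sigmatropic rearrangement of an allylic sulfonium or ammonium ylide. In this step C1-C6 forms and C3-S8 breaks. C1-C4 drops to a single bond, and C4-C3 rises to a double bond. In the product no formal charge remains: C6 bears a hydrogen, the ester group, C1 and S8, and S8 keeps its methyl group.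

The saddle point and the minima on both sides were optimised at B3LYP-D3(BJ)/def2-SVP, and every other level is a single point on those geometries. How high is the saddle point at the geometry's own level? What do the other levels give?

Unless something else is named, an energy here is an electronic energy at B3LYP-D3(BJ)/def2-SVP in the gas phase, and a barrier is counted from the reactant at its lowest located minimum. For the saddle point of this step, the calculation gives a barrier in electronic energy above the reactant at its lowest located minimum at B3LYP-D3(BJ)/def2-SVP in the gas phase that comes to 6.6 kcal/mol. The first single point yields a barrier in electronic energy above the reactant at its lowest located minimum at B3LYP-D3(BJ)/def2-TZVP//B3LYP-D3(BJ)/def2-SVP in the gas phase that comes to 8.8 kcal/mol. A second functional enters next, with a barrier in electronic energy above the reactant at its lowest located minimum at ωB97X-D/def2-SVP//B3LYP-D3(BJ)/def2-SVP in the gas phase that comes to 12.0 kcal/mol. Its other basis set comes with a barrier in electronic energy above the reactant at its lowest located minimum at ωB97X-D/def2-TZVP//B3LYP-D3(BJ)/def2-SVP in the gas phase that comes to 14.4 kcal/mol. The third functional closes the series with a barrier in electronic energy above the reactant at its lowest located minimum at ωB97M-V/def2-TZVP//B3LYP-D3(BJ)/def2-SVP in the gas phase that comes to 14.6 kcal/mol.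

Now the reaction energies, in the same order of levels. The series opens with a reaction energy of -38.9 kcal/mol in electronic energy between the reactant and the product, each at its lowest located minimum at B3LYP-D3(BJ)/def2-SVP in the gas phase. Next stands a reaction energy of -32.9 kcal/mol in electronic energy between the reactant and the product, each at its lowest located minimum at B3LYP-D3(BJ)/def2-TZVP//B3LYP-D3(BJ)/def2-SVP in the gas phase. The second functional brings a reaction energy of -42.2 kcal/mol in electronic energy between the reactant and the product, each at its lowest located minimum at ωB97X-D/def2-SVP//B3LYP-D3(BJ)/def2-SVP in the gas phase and a reaction energy of -36.0 kcal/mol in electronic energy between the reactant and the product, each at its lowest located minimum at ωB97X-D/def2-TZVP//B3LYP-D3(BJ)/def2-SVP in the gas phase. The series closes with a reaction energy of -36.5 kcal/mol in electronic energy between the reactant and the product, each at its lowest located minimum at ωB97M-V/def2-TZVP//B3LYP-D3(BJ)/def2-SVP in the gas phase.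

What remains is the shift of each barrier against the geometry's own level, again in the same order. For the other basis set of the geometry's own functional, in electronic energy in the gas phase, the change from B3LYP-D3(BJ)/def2-SVP to B3LYP-D3(BJ)/def2-TZVP//B3LYP-D3(BJ)/def2-SVP raises the barrier, counted from the reactant at its lowest located minimum, by 2.2 kcal/mol. For the second functional with the basis set of the geometry, in electronic energy in the gas phase, the change from B3LYP-D3(BJ)/def2-SVP to ωB97X-D/def2-SVP//B3LYP-D3(BJ)/def2-SVP raises the barrier, counted from the reactant at its lowest located minimum, by 5.4 kcal/mol. For that functional with the other basis set, in electronic energy in the gas phase, the change from B3LYP-D3(BJ)/def2-SVP to ωB97X-D/def2-TZVP//B3LYP-D3(BJ)/def2-SVP raises the barrier, counted from the reactant at its lowest located minimum, by 7.8 kcal/mol. For the third functional, in electronic energy in the gas phase, the change from B3LYP-D3(BJ)/def2-SVP to ωB97M-V/def2-TZVP//B3LYP-D3(BJ)/def2-SVP raises the barrier, counted from the reactant at its lowest located minimum, by 8.0 kcal/mol.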